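What sits at the reacting atoms of `CC(N)([C:8](C)=[O:2])[CH:9](N)[OH:1]>>CC(N)([CH:8](C)[OH:2])[C:9](N)=[O:1]`? C8 is a carbonyl carbon: it carries a methyl group and a double bond to O2. C9 carries an amino group, H9 and the hydroxyl group O1-H1. One carbon, itself bearing a methyl and an amino group, stands between C8 and C9.

A carbon-hydrogen bond forms, a hydrogen-oxygen bond forms, a carbon-hydrogen bond breaks, a hydrogen-oxygen bond breaks, a carbon-oxygen single bond becomes a double bond and a carbon-oxygen double bond becomes a single bond: this step and the other members of its class, steps that start from one molecule, taken from two public data sets and computed anew, share this pattern of bonds. The class takes in which changing bonds share an atom and leaves out all else in a structure; in size the members go up to 10 non-hydrogen atoms.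

Which molecule starts the step? The reactant `C[C:8](=[O:2])C(C)(N)[CH:9](N)[OH:1]` is a single open-chain ketone, and the hydroxyl hydrogen H1 and the hydrogen H9 on C9 are the two atoms that change partners.

Which bonds change at the hydrogens? H9 is bound to C9 in the reactant and to C8 in the product: C9-H9 breaks and C8-H9 forms. H1 is bound to O1 in the reactant and to O2 in the product: O1-H1 breaks and O2-H1 forms.

And the two carbon-oxygen bonds? C9-O1 rises to a double bond, and C8-O2 drops to a single bond.

What do the reacting atoms make at the saddle point? C8, H9, C9, O1, H1 and O2 form a ring of six atoms.

What is new in the product `C[CH:8]([OH:2])C(C)(N)[C:9](N)=[O:1]`? C9 is now an amide carbon, and C8 an alcohol carbon bearing H9 and the hydroxyl group O2-H1.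

Both barriers count from the minimum at the reactant end of the path, at B3LYP-D3(BJ)/def2-SVP in the gas phase, with geometries and harmonic frequencies of that level; in this class one molecule passes through the saddle point. The energy that vibrations keep at absolute zero, the zero-point energy, differs between starting point and saddle point: that difference is added to the electronic barrier. This step's barrier: 45.4 kcal/mol in electronic energy, 41.6 kcal/mol with zero-point energy; the correction is -3.8 kcal/mol. -4.2 kcal/mol is the median correction over 76 of the class's steps, and -5.1 kcal/mol to -3.3 kcal/mol holds four in five of them; the step told here lies inside that range. A margin of 0.9 kcal/mol around the electronic barrier less 4.2 kcal/mol took in at least four in five of these steps: keep it for a further step. 45.4 kcal/mol less 4.2 kcal/mol leaves 41.2 kcal/mol; computed: 41.6 kcal/mol; the gap, 0.4 kcal/mol, lies inside the margin.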